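Two molecules stand on the left of `COC[S:3]C.Clc1ccc([C:7](=[O:5])[O:6][OH:9])cc1>>COC[S@@:3](C)=[O:9].Clc1ccc([C:7]([OH:5])=[O:6])cc1`, and the groups at their reacting atoms can be read from the drawing. The step drawn here, read from left to right, is an oxidation of a sulfide or thiophene at sulfur by a peracid. In the sulfide `COC[S:3]C`, S3 is bonded to two carbons: one belongs to a methyl group, the other is a methylene carbon carrying a methoxy group, and the ether oxygen of that group stands one carbon away from S3. S3 bears no formal charge and has no bond to oxygen. In the peracid `[O:5]=[C:7]([O:6][OH:9])c1ccc(Cl)cc1`, C7 is attached to a six-membered benzene ring, with a chlorine para to C7. C7 bears two oxygens: O5 through a double bond and O6 through a single bond. O6 is bonded in turn to O9, and O9 carries H9, the one hydrogen on oxygen in either reactant. Two bonds form, two break, and two others change their order. S3-O9 forms and the O9-O6 bond breaks, which passes O9 from the peracid to the sulfur. The O9-H9 bond breaks and H9-O5 forms, so H9 passes from O9 to O5 in the same step. At the carbon, C7-O5 drops to a single bond and O6-C7 rises to a double bond. In `COC[S@@:3](C)=[O:9]`, S3 bears the new oxygen O9, drawn with a double bond, beside its methyl and methoxymethyl groups, and the drawing assigns S3 a definite configuration. In `[O:6]=[C:7]([OH:5])c1ccc(Cl)cc1`, a carboxylic acid, C7 carries O5 as a hydroxyl oxygen holding the former H9 and O6 as its carbonyl oxygen. On geometries from B3LYP-D3(BJ)/def2-SVP throughout: electronic energies in the gas phase, with barriers from the separated molecules. From B3LYP-D3(BJ)/def2-SVP to ωB97M-V/def2-TZVP this step's barrier goes from 4.1 kcal/mol to 15.8 kcal/mol: by +11.7 kcal/mol. Of its class 68 steps are computed alike: for them that move has a median of +10.6 kcal/mol, and eight of ten lie between +9.8 kcal/mol and +12.3 kcal/mol: this step lies inside that span. What to allow for on a next step of this class computed alike: 1.7 kcal/mol around the barrier at B3LYP-D3(BJ)/def2-SVP with the class's median added, as in eight of ten or more of these steps. For this step too the sum came within the allowance: 14.7 kcal/mol, 1.1 kcal/mol from its barrier at ωB97M-V/def2-TZVP; with nothing added the two barriers lie 11.7 kcal/mol apart; this step is itself among the 68 steps counted.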